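`C/[CH:7]=[CH:5]/[CH:1]=[CH:3]/C#N.FC(F)(F)[CH:6]=[O:9]>>C[C@H:7]1[CH:5]=[CH:1][C@@H:3](C#N)[O:9][C@H:6]1C(F)(F)F`

`C/[CH:7]=[CH:5]/[CH:1]=[CH:3]/Cl.FC(F)(F)[CH:6]=[O:9]>>C[C@H:7]1[CH:5]=[CH:1][C@@H:3](Cl)[O:9][C@H:6]1C(F)(F)F`

The two reactions drawn here belong to one class: read from left to right, each is a hetero-Diels-Alder reaction of a diene with a heterodienophile.

The two drawings differ at one position: C3 carries a cyano group in the cyano member and a chloro group in the chloro member, and everything else in them is the same. In each member the diene is a chain of four carbons running C7, C5, C1, C3, with double bonds at C7-C5 and C1-C3, a methyl group on C7 and the varied group on C3. The heterodienophile in both is trifluoroacetaldehyde, whose carbonyl is C6-O9 and whose carbon C6 bears a trifluoromethyl group. Two bonds form in the same step, C7-C6 and C3-O9. C7-C5 and C1-C3 drop to single bonds, C5-C1 rises to a double bond, and C6-O9 drops to a single bond, so no atom parts from its neighbour. The varied group therefore stands directly on a reacting atom, an end of the diene that gains the new bond to O9. Each product is a six-membered ring of C7, C5, C1, C3, O9 and C6 with one ring oxygen and a double bond between C5 and C1. In it, C3 bears the cyano or chloro group beside O9, C6 the trifluoromethyl group and C7 the methyl group.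

The numbers compared are electronic energies in the gas phase; each structure is the one optimised at B3LYP-D3(BJ)/def2-SVP, whatever the level of its energy; for either member a barrier is the height above the separated molecules; no lower barrier is named where the two lie within 1.0 kcal/mol.

The cyano member's barrier stands at 16.5 kcal/mol and the chloro member's at 11.6 kcal/mol at B3LYP-D3(BJ)/def2-SVP; the gap is 4.9 kcal/mol, and the lower barrier is the chloro member's.

For the cyano member the barrier at B3LYP-D3(BJ)/def2-TZVP is 22.0 kcal/mol, for the chloro member it is 16.5 kcal/mol, a gap of 5.5 kcal/mol with the chloro member as the lower.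

The barriers move by +5.5 kcal/mol for the cyano member and by +4.9 kcal/mol for the chloro member between B3LYP-D3(BJ)/def2-SVP and B3LYP-D3(BJ)/def2-TZVP; with its sign, as the chloro member's barrier less the cyano member's, the gap reads -4.9 kcal/mol and then -5.5 kcal/mol: a move of 0.6 kcal/mol.

Across 509 counted pairs of 516 reactions in this class, the median size of a barrier's move is 3.8 kcal/mol, that of a gap's move 0.3 kcal/mol; 0.9 kcal/mol or less is the move of eight gaps in ten; where the gap is called at B3LYP-D3(BJ)/def2-SVP, in 357 pairs, the order holds at B3LYP-D3(BJ)/def2-TZVP in 334, turns in 1 and is too close to call in 22; the count takes in this pair too.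

As for a further pair of this class, carry the gap over from B3LYP-D3(BJ)/def2-SVP to B3LYP-D3(BJ)/def2-TZVP unchanged and allow 0.9 kcal/mol, which covers eight cases of ten; against a gap's 0.3 kcal/mol, a barrier's own median move is 3.8 kcal/mol: twice as much or more; how true either level is lies outside these numbers.

Here the gap moves by 0.6 kcal/mol, which is within the allowance of 0.9 kcal/mol; the order of the two holds, with the chloro member the lower at B3LYP-D3(BJ)/def2-SVP as at B3LYP-D3(BJ)/def2-TZVP.

How often such an estimate holds was counted on some computed cases of the class; for further cases it may hold less often.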